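Two new bonds have to be made in `CC(C)/[CH:8]=[S+:1]/[O-:4].C[C:3](C)=[CH:9]C(F)F>>CC(C)[C@@H:8]1[S:1][O:4][C@H:9](C(F)F)[C:3]1(C)C`: C8-C3 and O4-C9. C8-S1 drops to a single bond, and C3-C9 drops to a single bond. A drawing says nothing about the path, so start with what it does show. In `CC(C)/[CH:8]=[S+:1]/[O-:4]`, C8 bears an isopropyl group and one hydrogen and is double-bonded to S1. S1 carries a formal positive charge and is joined to O4, which carries a formal negative charge. In `C[C:3](C)=[CH:9]C(F)F`, C3 bears two methyl groups, and C9 bears one hydrogen and a difluoromethyl group. C8 is joined to C3 and O4 to C9 in `CC(C)[C@@H:8]1[S:1][O:4][C@H:9](C(F)F)[C:3]1(C)C`, which holds a ring of five atoms: C8, S1, O4, C9 and C3. In that ring C8 keeps its isopropyl group, C3 its two methyl groups and C9 its difluoromethyl group. S1 and O4 stay joined, and neither carries a formal charge there. C8 and C9 are drawn as stereocentres. The transition state of this path is endo.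

The step drawn here, read from left to right, is a 1,3-dipolar cycloaddition of a sulfine (a thiocarbonyl oxide) to an alkene.

Energies and bond orders come next, and their terms have to be stated openly. What follows is electronic energy at B3LYP-D3(BJ)/def2-SVP in the gas phase wherever nothing else is named, with each barrier counted from the complex of the two partners. The bond orders are of Wiberg's kind, in the IAO basis and the charges are IAO charges.

How far apart are C8 and C3, and O4 and C9, at the opening point? 4% into the stretch of the path in which the bonds change, the electronic energy at B3LYP-D3(BJ)/def2-SVP in the gas phase stands at 7.9 kcal/mol above the complex of the two partners; C8-C3 is 2.70 Å long (bond order 0.06), O4-C9 is 2.51 Å long (0.07).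

Where, then, does the transition state lie? The transition state lies at 48% of the stretch of the path in which the bonds change. Judged by how far the bond changes have come, the transition state is early.

And what does it cost to reach it? The calculation assigns it a barrier in electronic energy above the complex of the two partners at B3LYP-D3(BJ)/def2-SVP in the gas phase that comes to 17.5 kcal/mol. Beside that stands a barrier in electronic energy above the complex of the two partners at ωB97M-V/def2-TZVP//B3LYP-D3(BJ)/def2-SVP in the gas phase that comes to 26.8 kcal/mol.

Does one of C8-C3 and O4-C9 run ahead of the other, or do they change as a pair? Along the path C8-C3 and O4-C9 change together. How many stages does the path hold? Along the path the bonds change in one stage.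

C8 and C3 are the atoms to watch again, and O4 and C9 with them. What do the two contacts measure at the next point checked? 49% into the stretch of the path in which the bonds change, the electronic energy at B3LYP-D3(BJ)/def2-SVP in the gas phase stands at 17.4 kcal/mol above the complex of the two partners; C8-C3 is 2.23 Å long (bond order 0.40), O4-C9 is 2.08 Å long (0.36).

The point at 49% of that stretch is not the path's end: its energy stands 48.2 kcal/mol above the minimum at the product end of the path. The calculation finds a reaction energy in electronic energy between the minima at the two ends of the path at B3LYP-D3(BJ)/def2-SVP in the gas phase that comes to -30.8 kcal/mol. A basis as small as def2-SVP describes oxidised sulfur poorly. This step's reaction energy is better taken from ωB97M-V/def2-TZVP, which on the same geometries gives -24.6 kcal/mol.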